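Across this step every atom keeps its bonding partners, and the form at the end of the path is drawn exactly as the form at the start. All that alters is the angle between the two ring systems at a single bond. The step, each time, is the passage of two joined aromatic rings through one plane. The two subjects of this discussion are `[CH3:8][c:1]1[nH]c2c([c:7]([c:5]1-[c:2]1[cH:6]ccc[c:3]1C)=O)cc(Cl)c(c2)OC`, compound P, and `c1cc2c(cc1CCC(=O)O)[cH:10][c:12]([n:15]2C)-[c:14]1[c:16](ccc(C)[cH:11]1)[CH3:13]`, compound Q. Both energies and geometries were taken from the neural network potential OrbMol v2. The drawings share one motif: a benzene ring with a methyl group beside the axis, attached to a carbon of a nitrogen-containing ring that is itself fused to a benzene ring. They part at the partner ring. In compound P, C5-C2 joins two six-membered rings, and the nitrogen ring carries a carbonyl group, while its fused benzene ring holds a methoxy group and a chlorine. In compound Q, C14-C12 joins a six-membered ring to the five-membered ring of an indole, whose nitrogen N15 is bonded directly to C12 and whose benzene ring holds a chain ending in a carboxylic acid.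

Of the four atoms beside the axis of compound P, C1 bears a methyl group, C7 bears a carbonyl oxygen, C3 bears a methyl group and C6 bears a hydrogen. In the flat form of compound P C1 lines up with C6, and C7 with C3. In this alignment, the pair C7 and C3 carries a group other than hydrogen on both partners, with the carbonyl oxygen meeting a methyl group. The twist of one ring against the other of compound P goes from about 70° in the starting form to 5° at the top of the barrier and to about 70° in the final form. Where C1 of compound P passes C6, H8···H6 closes to 2.03 Å at the top of the barrier.

Around C14-C12 of compound Q, C11 bears a hydrogen, C16 bears a methyl group, C10 bears a hydrogen and N15 bears a methyl group. At the top of the barrier C16 of compound Q faces C10 and C11 faces N15. Here each passing pair includes a hydrogen, whereas compound P has one pair without any. The twist about C14-C12 of compound Q moves from about 65° through 0° at the top of the barrier to about 60°. Where C16 of compound Q passes C10, the nearest approach is H13···H10 at 1.99 Å.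

Barriers start from the starting minimum, as gas-phase electronic energy. The two energy profiles contain a saddle point 25.4 kcal/mol above the start for compound P and a 10.3 kcal/mol barrier for compound Q. One starting conformer of each molecule was followed. End minus start of compound P comes to 0.1 kcal/mol, and the two count as level, and end minus start of compound Q is 0.0 kcal/mol, too little to call one the lower. A single transition state was computed per molecule, and more may exist. All the geometries and energies in this account belong to those paths. The potential was fitted to ωB97M-V in def2-TZVPD. Set side by side, the two paths give a direct comparison at the top of the barrier. Compound Q passes over a barrier 15.1 kcal/mol lower than that of compound P. The meeting of a carbonyl oxygen with a methyl group belongs to compound P alone, yet the two frameworks also part in ring size, in their fused rings and in the groups far from the axis. These are different molecules, so a gap in barrier need not come from the axis alone.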